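`CC(C)(C)[N+:4](=[CH2:6])[O-:7].CS[C:3]#[C:5]C>>CS[C:3]1=[C:5](C)[O:7][N:4](C(C)(C)C)[CH2:6]1`

`CC(C)(C)[N+:4](=[CH2:6])[O-:7].CO[C:3]#[C:5]C>>CO[C:3]1=[C:5](C)[O:7][N:4](C(C)(C)C)[CH2:6]1`

The two reactions drawn here belong to one class: read from left to right, each is a 1,3-dipolar cycloaddition of a nitrone to an alkyne.

Put the two drawings side by side and one thing is different: the alkyne of the methylthio member has a sulfur atom between its methyl group and C3, and the alkyne of the methoxy member has an oxygen atom there. Everything else is shared. The nitrone is the same molecule in both reactions: N4 carries a tert-butyl group, a double bond to the methylene carbon C6, and the oxygen O7, with a formal plus charge on N4 and a formal minus charge on O7. The alkyne has its triple bond between C3 and C5, and C5 carries a methyl group. The changed group sits right on C3, an atom that picks up a new bond. In both reactions two bonds form, C6-C3 and O7-C5. No drawn bond breaks outright: C6-N4 drops to a single bond, and the triple bond C3-C5 ends up a double bond. Each product is a five-membered ring of O7, N4, C6, C3 and C5, with the tert-butyl group on N4; the methylthio member's ring has sulfur on C3 and the methoxy member's has oxygen.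

No structure is optimised anew for either level: the geometries are those of B3LYP-D3(BJ)/def2-SVP; the barriers are given in electronic energy, in the gas phase; a barrier means, for both members, the height above the separated molecules; two barriers that lie 1.0 kcal/mol or less apart count as too close to call. The methylthio member's barrier stands at 5.8 kcal/mol and the methoxy member's at 8.2 kcal/mol at B3LYP-D3(BJ)/def2-SVP: the methylthio member has the lower barrier, by 2.4 kcal/mol. At B3LYP-D3(BJ)/def2-TZVP, the methylthio member has a barrier of 10.2 kcal/mol and the methoxy member one of 12.5 kcal/mol: the two lie 2.3 kcal/mol apart, and the methylthio member has the lower barrier. Going from B3LYP-D3(BJ)/def2-SVP to B3LYP-D3(BJ)/def2-TZVP, the barrier of the methylthio member moves by +4.4 kcal/mol, that of the methoxy member by +4.3 kcal/mol; with its sign, as the methoxy member's barrier less the methylthio member's, the gap reads +2.4 kcal/mol and then +2.3 kcal/mol: a move of 0.1 kcal/mol. Taking the counted pairs of the class together, 438 pairs of 420 reactions, the median size of a barrier's move is 4.9 kcal/mol, that of a gap's move 0.4 kcal/mol; 0.8 kcal/mol or less is the move of eight gaps in ten; taken over the 285 pairs whose gap is called at B3LYP-D3(BJ)/def2-SVP: the same order at B3LYP-D3(BJ)/def2-TZVP in 253, the other order in none, too close to call in 32; the class's count takes in this pair too. With a further pair of the class in view, the estimate of the gap at B3LYP-D3(BJ)/def2-TZVP is the gap at B3LYP-D3(BJ)/def2-SVP, to within 0.8 kcal/mol in eight cases of ten; the barriers themselves move at least twice as far: 4.9 kcal/mol in the median against 0.4 kcal/mol; these numbers are on the change of level alone, not on how true either level is. This pair's gap moves by 0.1 kcal/mol, within the allowance of 0.8 kcal/mol; the pair's order holds: the methylthio member has the lower barrier at B3LYP-D3(BJ)/def2-SVP and at B3LYP-D3(BJ)/def2-TZVP.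

How often such an estimate holds was counted on some computed cases of the class; for further cases it may hold less often.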